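`CC(C)[C:9](C(C)C)=[C:6]=O.[CH:3]#[CH:5]>>CC(C)[C:9]1(C(C)C)[C:6](=O)[CH:3]=[CH:5]1`

`O=[C:6]=[C:9](F)F.[CH:3]#[CH:5]>>O=[C:6]1[C:9](F)(F)[CH:5]=[CH:3]1`

Read from left to right, both reactions drawn here are of one class: each is a [2+2] cycloaddition of a ketene with an alkyne to a cyclobutenone.

Both reactions share one partner and one set of bond changes. The alkyne is ethyne, with C3 and C5 joined by a triple bond and one hydrogen on each. The other molecule in each case is a ketene: a chain of three atoms in which the central carbon C6 carries a double bond to oxygen on one side and a double bond to C9 on the other. Two bonds form, C9-C5 and C6-C3, and no bond breaks as drawn. C9-C6 drops to a single bond, and the triple bond C3-C5 becomes a double bond. The oxygen stays on C6 as a carbonyl oxygen. The change between the members lies on C9: the isopropyl member carries two isopropyl groups there, each joined through its central carbon, and the fluoro member carries two fluorine atoms. This position sits directly on an atom that gains a bond, and next to C6, the other ketene carbon. Each product is a cyclobutenone with a four-membered ring of carbon atoms. Within it, C6 is the carbonyl carbon, C3 and C5 share the ring double bond, and C9 is joined to both C6 and C5.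

The kind of energy and the level stay the same throughout: electronic energy, at B3LYP-D3(BJ)/def2-SVP; no structure is optimised anew in the solvent model: the geometries are the gas-phase ones; gaps of 1.0 kcal/mol or less are left uncalled; a barrier means, for both members, the height above the separated molecules. The isopropyl member comes to a barrier of 25.3 kcal/mol in the gas phase, the fluoro member to one of 6.3 kcal/mol, a gap of 19.0 kcal/mol with the fluoro member as the lower. In a conductor-like polarizable continuum model of toluene the calculation gives 24.6 kcal/mol for the isopropyl member and 5.5 kcal/mol for the fluoro member: the two lie 19.1 kcal/mol apart, and the fluoro member has the lower barrier. Going from the gas phase to the conductor-like model of toluene, the barrier of the isopropyl member moves by -0.7 kcal/mol, that of the fluoro member by -0.8 kcal/mol; the gap between the two, counted as the fluoro member's barrier less the isopropyl member's, changes from -19.0 kcal/mol to -19.1 kcal/mol, by 0.1 kcal/mol. Over 66 counted pairs, made of 59 reactions of this class, the sizes of the moves have these medians: 0.8 kcal/mol for a barrier, 0.3 kcal/mol for a gap; for eight of ten gaps the move is 0.8 kcal/mol or less; where the gap is called in the gas phase, in 57 pairs, the order holds in the conductor-like model of toluene in 56, turns in none and is too close to call in 1; the count takes in this pair too. Should a further pair of this class come up, the estimate of the gap in the conductor-like model of toluene is the gap in the gas phase, to within 0.8 kcal/mol in eight cases of ten; a single barrier is another matter: its median move, 0.8 kcal/mol, is at least twice the gap's, 0.3 kcal/mol; the 0.8 kcal/mol comes from the spread of the gaps' moves and says nothing of the error of the continuum model. This pair's gap moves by 0.1 kcal/mol, within the allowance of 0.8 kcal/mol; the fluoro member has the lower barrier in the gas phase and in the conductor-like model of toluene alike: the order holds.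

How often such an estimate holds was counted on some computed cases of the class; for further cases it may hold less often.

Outside that comparison, on the same geometries, the more reliable ωB97M-V/def2-TZVP gives gas-phase barriers of 33.6 kcal/mol for the isopropyl member and 11.1 kcal/mol for the fluoro member.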